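`C1CC(CC[S@H+:7][SiH2-:4])C1>>C1CC(CC[S:7][SiH3:4])C1`

`COc1cccc(CC[S@@H+:7][SiH2-:4])c1>>COc1cccc(CC[S:7][SiH3:4])c1`

One class holds both reactions shown: taken from left to right as drawn, either one is a shift of a hydrogen from sulfur to silicon in the Lewis adduct of a silylene with a single thiol molecule, the second half of the insertion into the S-H bond, computed in the gas phase.

The single change between the two reactions is the group at the end of the two-carbon chain on sulfur: a cyclobutyl group in the cyclobutyl member, a 3-methoxyphenyl group in the 3-methoxyphenyl member. The left-hand side of each reaction is one molecule with two formal charges: S7 carries the positive charge and is bonded to H7, Si4 and a chain carbon, while Si4 carries the negative charge and two hydrogens. The right-hand side is one molecule without formal charges: S7 is bonded to Si4 and the chain carbon, and Si4 carries three hydrogens, the former H7 among them. The right-hand side has the Si4-H7 bond, which the left-hand side lacks, and the S7-H7 bond is gone; both members share these changes. On each side the changed group is bonded to none of S7, Si4 and H7, and two methylene carbons separate it from S7. In the cyclobutyl member the chain ends at a carbon of a saturated four-membered ring. In the 3-methoxyphenyl member it ends at a carbon of a benzene ring, with the methoxy group meta to the chain.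

Reactants and products keep the structures optimised at B3LYP-D3(BJ)/def2-SVP, at whichever level their energy is computed; a difference of 1.0 kcal/mol or less is too close to call; above that, the lower reaction energy is the more negative or less positive one; gas phase and electronic energy are common to the four reaction energies; a reaction energy is, for both members, the difference between the reactant and the product, each at its lowest located minimum, left-hand side subtracted from right-hand side. At B3LYP/def2-SVP, -43.2 kcal/mol is computed as the reaction energy of the cyclobutyl member, -41.7 kcal/mol as that of the 3-methoxyphenyl member; the cyclobutyl member's reaction energy is the lower of the two, by 1.5 kcal/mol. The cyclobutyl member's reaction energy at B3LYP-D3(BJ)/def2-SVP amounts to -43.5 kcal/mol, the 3-methoxyphenyl member's to -43.9 kcal/mol; the two differ by 0.4 kcal/mol: too close to call. Subtracting the cyclobutyl member's reaction energy from the 3-methoxyphenyl member's gives the energy of a formal exchange: the 3-methoxyphenyl member's reaction forwards, the cyclobutyl member's backwards. On going from B3LYP/def2-SVP to B3LYP-D3(BJ)/def2-SVP the reaction energy of the cyclobutyl member shifts by -0.3 kcal/mol, the one of the 3-methoxyphenyl member by -2.2 kcal/mol; that takes the difference from +1.5 kcal/mol to -0.4 kcal/mol: a change of 1.9 kcal/mol. The count for this class covers 123 pairs built from 117 reactions: by size, reaction energies shift by 0.8 kcal/mol in the median and differences change by 1.1 kcal/mol; eight in ten differences change by no more than 2.2 kcal/mol; a lower member is named at B3LYP/def2-SVP in 53 pairs; at B3LYP-D3(BJ)/def2-SVP that member stays lower in 26, gives way in 5, and the call is too close in 22; the pairs counted for the class include this pair. Given a further pair from this class, no correction is applied: the difference at B3LYP/def2-SVP is taken over at B3LYP-D3(BJ)/def2-SVP, and eight times out of ten that misses by 2.2 kcal/mol or less; the lower member stays the lower in 26 of 53 pairs that can be ranked; in this class one reaction energy alone shifts no more than a difference changes: 0.8 kcal/mol against 1.1 kcal/mol in the median; the 2.2 kcal/mol reflects how the differences scatter, not how accurate either level is. Carried over unchanged, this pair's difference would be off by 1.9 kcal/mol, within the 2.2 kcal/mol allowed; at B3LYP/def2-SVP the lower reaction energy belongs to the cyclobutyl member; at B3LYP-D3(BJ)/def2-SVP the call is too close.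

How often such an estimate holds was counted on some computed cases of the class; for further cases it may hold less often.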